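How much does the barrier of this step depend on the level of theory I choose?

Let us begin with the ring of atoms in which the bonds change, and with the reaction as drawn: `COC(=O)[N:8]=[N+:1]=[N-:5].c1cc(C[C:3]#[CH:7])co1>>COC(=O)[n:8]1[n:1][n:5][cH:7][c:3]1Cc1ccoc1`. The step drawn here, read from left to right, is a 1,3-dipolar cycloaddition of an azide to an alkyne. At the saddle point the reacting atoms form a ring of five: N8, N1, N5, C7 and C3.

Now look at who brings what. In the azide, N8 carries the ester group and N5 is the free end of the chain. In the alkyne, C3 carries the methylene link to the furan ring, and C7 is the terminal carbon with its hydrogen. Two bonds form, N8-C3 and N5-C7, and these close the ring of the product.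

The saddle point and the minima on both sides were optimised at B3LYP-D3(BJ)/def2-SVP. Every other level you will meet here is a single point on those geometries. That leaves two open questions for you. How high is the saddle point at each level? And how many kilocalories separate each level from the geometry's own?

Unless something else is named, an energy here is an electronic energy at B3LYP-D3(BJ)/def2-SVP in the gas phase, and a barrier is counted from the separated molecules. We start from the geometry's own level, where the step has a 10.8 kcal/mol barrier above the separated molecules, in electronic energy at B3LYP-D3(BJ)/def2-SVP in the gas phase. Staying on the same basis set, the next single point gives a 17.6 kcal/mol barrier above the separated molecules, in electronic energy at B3LYP/def2-SVP//B3LYP-D3(BJ)/def2-SVP in the gas phase. Changing the basis set brings us to a 9.0 kcal/mol barrier above the separated molecules, in electronic energy at B3LYP-D3(BJ)/6-31G(d)//B3LYP-D3(BJ)/def2-SVP in the gas phase. On that same basis set, a different functional yields a 15.7 kcal/mol barrier above the separated molecules, in electronic energy at M06-2X/6-31G(d)//B3LYP-D3(BJ)/def2-SVP in the gas phase. Moving that functional to another basis set, we reach a 21.5 kcal/mol barrier above the separated molecules, in electronic energy at M06-2X/def2-TZVP//B3LYP-D3(BJ)/def2-SVP in the gas phase. Our final level returns to the basis set of the geometry and gives a 15.9 kcal/mol barrier above the separated molecules, in electronic energy at ωB97X-D/def2-SVP//B3LYP-D3(BJ)/def2-SVP in the gas phase.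

Now turn to the other end of the path, the product `COC(=O)n1nncc1Cc1ccoc1`. We begin again at the geometry's own level, with a reaction energy of -70.0 kcal/mol between the separate, relaxed molecules of the two sides, in electronic energy at B3LYP-D3(BJ)/def2-SVP in the gas phase. Beside it stands a reaction energy of -62.7 kcal/mol between the separate, relaxed molecules of the two sides, in electronic energy at B3LYP/def2-SVP//B3LYP-D3(BJ)/def2-SVP in the gas phase. The next single point has a reaction energy of -72.0 kcal/mol between the separate, relaxed molecules of the two sides, in electronic energy at B3LYP-D3(BJ)/6-31G(d)//B3LYP-D3(BJ)/def2-SVP in the gas phase. After that comes a reaction energy of -74.4 kcal/mol between the separate, relaxed molecules of the two sides, in electronic energy at M06-2X/6-31G(d)//B3LYP-D3(BJ)/def2-SVP in the gas phase. The next entry is a reaction energy of -64.4 kcal/mol between the separate, relaxed molecules of the two sides, in electronic energy at M06-2X/def2-TZVP//B3LYP-D3(BJ)/def2-SVP in the gas phase. Our final level gives a reaction energy of -75.5 kcal/mol between the separate, relaxed molecules of the two sides, in electronic energy at ωB97X-D/def2-SVP//B3LYP-D3(BJ)/def2-SVP in the gas phase.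

Back to the saddle point, for your question itself: how far is each barrier from the reference, taking the levels in the same order? For the first single point, with B3LYP-D3(BJ)/def2-SVP as the reference, B3LYP/def2-SVP//B3LYP-D3(BJ)/def2-SVP gives a barrier, counted from the separated molecules, that is 6.8 kcal/mol higher, in electronic energy in the gas phase. On the change of basis set, with B3LYP-D3(BJ)/def2-SVP as the reference, B3LYP-D3(BJ)/6-31G(d)//B3LYP-D3(BJ)/def2-SVP gives a barrier, counted from the separated molecules, that is 1.8 kcal/mol lower, in electronic energy in the gas phase. For the next level, with B3LYP-D3(BJ)/def2-SVP as the reference, M06-2X/6-31G(d)//B3LYP-D3(BJ)/def2-SVP gives a barrier, counted from the separated molecules, that is 4.9 kcal/mol higher, in electronic energy in the gas phase. Then, with B3LYP-D3(BJ)/def2-SVP as the reference, M06-2X/def2-TZVP//B3LYP-D3(BJ)/def2-SVP gives a barrier, counted from the separated molecules, that is 10.7 kcal/mol higher, in electronic energy in the gas phase. Finally, with B3LYP-D3(BJ)/def2-SVP as the reference, ωB97X-D/def2-SVP//B3LYP-D3(BJ)/def2-SVP gives a barrier, counted from the separated molecules, that is 5.1 kcal/mol higher, in electronic energy in the gas phase.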